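`C[CH:5]1OC(=O)[CH:4]=[C:7]1[OH:3]`

Which bonds have to be made and broken, and between which of C5, C4, C7 and O3, in `C[CH:5]1OC(=O)[CH:4]=[C:7]1[OH:3]>>[H]/[O+:3]=[C-:7]/[CH:4]1C(=O)O[CH:5]1C`? A class here gathers steps in which the same bonds change; in this step a carbon-carbon bond forms, a carbon-carbon bond breaks, a carbon-oxygen single bond becomes a double bond and a carbon-carbon double bond becomes a single bond; its fellow members are steps that start from one molecule, from a public data set, recomputed here. The class takes in which changing bonds share an atom and leaves out all else in a structure; in size the members go up to 10 non-hydrogen atoms.

What is the reactant? It is a five-membered lactone ring made up of C5, the ring oxygen, the carbonyl carbon, C4 and C7. C5 carries a methyl group and a hydrogen, and its ring neighbours are the ring oxygen and C7. C4 carries a hydrogen and is bonded to the carbonyl carbon. C7 carries the hydroxyl oxygen O3, and the ring's double bond joins C4 to C7.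

What changes among the labelled atoms? C5-C4 forms, between two atoms that are unbonded in the reactant. C5-C7 breaks. C7-O3 rises to a double bond. C7-C4 drops to a single bond.

What is new in the product? It has a four-membered lactone ring of C5, the ring oxygen, the carbonyl carbon and C4, with C7 outside that ring as a substituent on C4. C7 is drawn with a formal negative charge and is bonded to C4 and O3 alone. O3 is drawn with a formal positive charge and bears a hydrogen.

Both barriers count from the minimum at the reactant end of the path, at B3LYP-D3(BJ)/def2-SVP in the gas phase, with geometries and harmonic frequencies of that level; in this class one molecule passes through the saddle point. At absolute zero the vibrations still hold energy, the zero-point energy; its change up to the saddle point corrects the electronic barrier. This step's barrier is 91.0 kcal/mol in electronic energy and 89.0 kcal/mol with zero-point energy: a correction of -2.0 kcal/mol. In the 65 steps counted for this class the median correction is -1.9 kcal/mol, four in five from -2.5 kcal/mol to -1.4 kcal/mol; this step's correction lies inside that range. A margin of 0.6 kcal/mol around the electronic barrier less 1.9 kcal/mol took in at least four in five of these steps: keep it for a further step. Applied here the rule yields 89.1 kcal/mol, the calculation 89.0 kcal/mol; that leaves 0.1 kcal/mol, which is inside the margin.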